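In `CC(=O)[C:10]1=[CH:5][CH2:13][CH2:4][CH:9]=[C:7]1C.N#C/[CH:1]=[CH:2]/C#N>>CC(=O)[c:10]1[cH:5][cH:13][cH:4][cH:9][c:7]1C.N#C[CH2:1][CH2:2]C#N` the bonds to settle are four: H13-C1 and H4-C2 form, while H13-C13 and C4-H4 break. The step drawn here, read from left to right, is a transfer of two hydrogens from a dihydroarene to an alkene, drawn as one step.

What can the structures alone tell? C13 and C4 are neighbours in the six-membered ring of the left-hand molecule, which bears the acetyl group on C10 and the methyl group on C7. C1 and C2 are the two alkene carbons, each carrying a cyano group, and C1-C2 drops to a single bond. What do the drawings leave open? How high is the saddle point, and how far does that figure depend on the level?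

The saddle point and the minima on both sides were optimised at B3LYP-D3(BJ)/def2-SVP, and every other level here is a single point on those geometries. Here the level is B3LYP-D3(BJ)/def2-SVP in the gas phase, energies are told in electronic energy and a barrier is measured from the separated molecules, save where something else is named. For the climb to the saddle point, the calculation gives a barrier that comes to 19.6 kcal/mol in electronic energy above the separated molecules at B3LYP-D3(BJ)/def2-SVP in the gas phase. What separates the two sides? Between them lies a -38.0 kcal/mol reaction energy in electronic energy between the separate, relaxed molecules of the two sides at B3LYP-D3(BJ)/def2-SVP in the gas phase.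

What becomes of the barrier with the dispersion term taken away? The same structures then carry a barrier that comes to 27.9 kcal/mol in electronic energy above the separated molecules at B3LYP/def2-SVP//B3LYP-D3(BJ)/def2-SVP in the gas phase. At B3LYP-D3(BJ)/def2-SVP, in electronic energy, the D3(BJ) dispersion term lowers the barrier, counted from the separated molecules, by 8.3 kcal/mol. Next comes a -38.0 kcal/mol reaction energy in electronic energy between the separate, relaxed molecules of the two sides at B3LYP/def2-SVP//B3LYP-D3(BJ)/def2-SVP in the gas phase.

A sceptic next exchanges the basis set and nothing else. What of B3LYP-D3(BJ)/6-31G(d)? The saddle point there comes out with a barrier that comes to 22.0 kcal/mol in electronic energy above the separated molecules at B3LYP-D3(BJ)/6-31G(d)//B3LYP-D3(BJ)/def2-SVP in the gas phase. Put as a shift, going from B3LYP-D3(BJ)/def2-SVP to B3LYP-D3(BJ)/6-31G(d)//B3LYP-D3(BJ)/def2-SVP, in electronic energy in the gas phase, raises the barrier, counted from the separated molecules, by 2.4 kcal/mol. The two ends stand at a -37.6 kcal/mol reaction energy in electronic energy between the separate, relaxed molecules of the two sides at B3LYP-D3(BJ)/6-31G(d)//B3LYP-D3(BJ)/def2-SVP in the gas phase.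

And B3LYP-D3(BJ)/def2-TZVP? This basis set brings a barrier that comes to 23.4 kcal/mol in electronic energy above the separated molecules at B3LYP-D3(BJ)/def2-TZVP//B3LYP-D3(BJ)/def2-SVP in the gas phase. Against the geometry's own level, going from B3LYP-D3(BJ)/def2-SVP to B3LYP-D3(BJ)/def2-TZVP//B3LYP-D3(BJ)/def2-SVP, in electronic energy in the gas phase, raises the barrier, counted from the separated molecules, by 3.8 kcal/mol. Its companion figure is a -37.5 kcal/mol reaction energy in electronic energy between the separate, relaxed molecules of the two sides at B3LYP-D3(BJ)/def2-TZVP//B3LYP-D3(BJ)/def2-SVP in the gas phase.

Two further levels remain to be asked. What of ωB97X-D/def2-SVP? The same structures yield a barrier that comes to 24.6 kcal/mol in electronic energy above the separated molecules at ωB97X-D/def2-SVP//B3LYP-D3(BJ)/def2-SVP in the gas phase. As a shift, going from B3LYP-D3(BJ)/def2-SVP to ωB97X-D/def2-SVP//B3LYP-D3(BJ)/def2-SVP, in electronic energy in the gas phase, raises the barrier, counted from the separated molecules, by 5.0 kcal/mol. The two sides are parted by a -39.1 kcal/mol reaction energy in electronic energy between the separate, relaxed molecules of the two sides at ωB97X-D/def2-SVP//B3LYP-D3(BJ)/def2-SVP in the gas phase.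

What, finally, of M06-2X/6-311+G(d,p)? The single point on the saddle point delivers a barrier that comes to 28.2 kcal/mol in electronic energy above the separated molecules at M06-2X/6-311+G(d,p)//B3LYP-D3(BJ)/def2-SVP in the gas phase. Once more as a shift, going from B3LYP-D3(BJ)/def2-SVP to M06-2X/6-311+G(d,p)//B3LYP-D3(BJ)/def2-SVP, in electronic energy in the gas phase, raises the barrier, counted from the separated molecules, by 8.6 kcal/mol. The step closes with a -39.0 kcal/mol reaction energy in electronic energy between the separate, relaxed molecules of the two sides at M06-2X/6-311+G(d,p)//B3LYP-D3(BJ)/def2-SVP in the gas phase.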